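The reactant end of this path holds two molecules, and no bond joins them yet. The reaction as drawn is `Fc1c(F)c(F)c([C:7]#[N+:1][CH2-:6])c(F)c1F.Fc1cc(F)cc([C:3]#[N:8])c1>>Fc1cc(F)cc([C:3]2=[N:8][CH2:6][N:1]=[C:7]2c2c(F)c(F)c(F)c(F)c2F)c1`. The step drawn here, read from left to right, is a 1,3-dipolar cycloaddition of a nitrile ylide to a cyano group.

The nitrile ylide, `[CH2-:6][N+:1]#[C:7]c1c(F)c(F)c(F)c(F)c1F`, carries a pentafluorophenyl ring on C7. Its chain runs from C7 through N1 to the methylene carbon C6; N1 bears the formal positive charge and C6 the formal negative charge. The nitrile partner, `[N:8]#[C:3]c1cc(F)cc(F)c1`, is a benzene ring with two fluorine atoms and a cyano group, whose carbon is C3 and whose nitrogen is N8. The ends of the chain in the ylide are C7 and C6; the ends of the cyano group are C3 and N8.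

Read against the drawn product, two bonds form: C7-C3 is a new bond between two carbon atoms, and C6-N8 is a new bond from the methylene carbon to the nitrogen of the cyano group. The product as drawn holds a five-membered ring. Within it, C3-N8 appears as a double bond, where the nitrile partner has a triple bond, and C7-N1 appears as a double bond, where the ylide has a triple bond. C6-N1 is drawn single on both sides. In the drawn product, C3 is bonded to C7 and N8 as well as to its difluorophenyl ring, C7 is bonded to C3, N1 and the pentafluorophenyl ring, and C6 lies between N1 and N8.

With the structures read, the calculation can take over. For the energies, unless something else is named, barriers are counted from the complex of the two partners and given in electronic energy, in the gas phase, at B3LYP-D3(BJ)/def2-SVP. For the bonds, by bond order is meant the Wiberg bond order in the IAO basis.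

The atoms to watch are the two pairs that the new ring needs, C7 with C3 and C6 with N8. 2% into the stretch of the path in which the bonds change, the electronic energy at B3LYP-D3(BJ)/def2-SVP in the gas phase stands at 10.5 kcal/mol above the complex of the two partners; C7-C3 is 2.59 Å long (bond order 0.06), C6-N8 is 2.73 Å long (0.06). The path has a single stage.

Where does the transition state lie? The transition state comes at 36% of the stretch of the path in which the bonds change. How high is the climb to that point? The calculation gives a barrier of 15.8 kcal/mol in electronic energy above the complex of the two partners at B3LYP-D3(BJ)/def2-SVP in the gas phase. Beside it stands a barrier of 17.1 kcal/mol in electronic energy above the complex of the two partners at ωB97M-V/def2-TZVP//B3LYP-D3(BJ)/def2-SVP in the gas phase.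

How far have the two new bonds come by then? The two forming bonds have made 25% of their change in bond order at the transition state, on average: by that measure (under 40% early, over 60% late) it is early; where it lies on the way, in per cent of the stretch, is another measure.

C7 with C3 and C6 with N8 remain the pairs to read at this saddle point. 36% into the stretch of the path in which the bonds change, the electronic energy at B3LYP-D3(BJ)/def2-SVP in the gas phase stands at 15.8 kcal/mol above the complex of the two partners; C7-C3 is 2.20 Å long (bond order 0.26), C6-N8 is 2.34 Å long (0.25). The point at 36% of that stretch is not the path's end: its energy stands 65.0 kcal/mol above the minimum at the product end of the path. For the step as drawn, the calculation finds a reaction energy of -49.2 kcal/mol in electronic energy between the minima at the two ends of the path at B3LYP-D3(BJ)/def2-SVP in the gas phase.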